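Let us begin with what the forecaster had in front of it: the structures and the bonds that change, and no number from any calculation. We put the reaction on the board: `O=C1CS[C@H](c2cc[cH:9][cH:5][c:8]2O)N1C1=NN2C(=CS[C@@H]2c2ccc(O)cc2)S1.F[C:4](F)F>>O=C1CS[C@H](C2=CC=[CH:9][C@@H:5]([C:4](F)(F)F)[C:8]2O)N1C1=NN2C(=CS[C@@H]2c2ccc(O)cc2)S1`.

The change drawn is an addition of a small carbon radical to a carbon of a six-membered aromatic ring.

Labels first. C4 is the carbon of the trifluoromethyl radical. C5 is a ring carbon with one hydrogen, bonded to C8 and C9, and C8 carries the hydroxyl group. The bond C5-C4 forms. In the drawn product C5 bears a hydrogen and the trifluoromethyl group, C5-C8 and C9-C5 are drawn as single bonds, and the unpaired electron is drawn on C8.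

What would one look for from here? The forecaster reasoned that the trifluoromethyl radical should be electron-poor and that the hydroxyl group should make C5 electron-rich. It reasoned that this polar match should lower the electronic barrier, even though the ring would give up its aromatic character. The forecaster judged that the free energy barrier would be mostly entropic. Two separated species should become one, and the forecaster expected the lost translational and rotational freedom to be the main cost. New low-frequency modes should give some of that back. The forecaster expected a clearly exothermic step and an early transition state. The forming C5-C4 bond should then stand well beyond a normal single bond.

Now we turn to the calculation: the zero is the separate molecules, with gas-phase free energy (298 K and 1 atm, low modes after Grimme). The origin of both geometries and energies is the neural network potential OrbMol v2.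

How high is the climb, then? The step faces a 14.5 kcal/mol barrier. The blind forecast of 11.0 kcal/mol for the barrier ended up 3.5 kcal/mol too low. The step also carries a reaction energy of -10.4 kcal/mol, between the isolated, relaxed molecules of both sides. The path began from one starting conformer.

Now the ring bonds at C5, which we write up in three columns. We note C5-C8 of length 1.39 Å at the path's start and a C9-C5 distance of 1.39 Å at the reactant end of the path. Beside them go a C5-C8 distance of 1.41 Å at the saddle point and a C9-C5 distance of 1.41 Å at the transition state. Then come a C5-C8 distance of 1.50 Å at the end of the path and a C9-C5 distance of 1.50 Å at the product end.

That leaves the new bond, the one the whole step is about. Its column opens with C5-C4 measuring 1.53 Å at the path's end. That bond also carries a C5-C4 length of 2.19 Å at the saddle point. The guess of 2.30 Å for C5-C4 ended up 0.11 Å too long. The potential stands in for ωB97M-V/def2-TZVPD. A fit to DFT on like steps raised the energy of the separated reactants by four tenths of a kcal/mol.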